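`C[C:7]#[N+:6][CH2-:8].CS[C:2]#[CH:5]>>CS[C:2]1=[CH:5][C:7](C)=[N:6][CH2:8]1`

`C[C:7]#[N+:6][CH2-:8].Fc1ccc([C:2]#[CH:5])cc1>>C[C:7]1=[N:6][CH2:8][C:2](c2ccc(F)cc2)=[CH:5]1`

The two reactions drawn here belong to one class: read from left to right, each is a 1,3-dipolar cycloaddition of a nitrile ylide to an alkyne.

The single change between the two structures is the group on C2 of the alkyne: a methylthio group, bound through sulfur, in the methylthio member, and a 4-fluorophenyl group, bound through a ring carbon with the fluorine para to that carbon, in the 4-fluorophenyl member. The other partner is the same nitrile ylide in both reactions. Its chain runs from C7, which bears a methyl group, through N6 to C8, a methylene end. As drawn, C7 and N6 share a triple bond, N6 carries the positive formal charge and C8 the negative one. In each alkyne, C5 is the terminal carbon, with one hydrogen, and C2 is the other carbon of the triple bond. Two bonds form, C7-C5 and C8-C2, and none breaks as drawn. C5-C2 drops to a double bond. The changed group therefore sits directly on C2, an atom that receives a new bond. Each product is a neutral five-membered ring of four carbons and one nitrogen. Its atoms run C2, C5, C7, N6, C8; C7 and N6 now share a double bond, C8 is a ring methylene, and C7 and C2 retain their groups.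

The geometries come from B3LYP-D3(BJ)/def2-SVP for both levels; the numbers compared are electronic energies in the gas phase; a gap is called only where it is larger than 1.0 kcal/mol; either member's barrier starts from the separated molecules.

At M06-2X/def2-TZVP the barrier is 4.9 kcal/mol for the methylthio member and 8.2 kcal/mol for the 4-fluorophenyl member; between the two lies a gap of 3.3 kcal/mol, the methylthio member being the lower.

At ωB97M-V/def2-TZVP one finds a barrier of 4.8 kcal/mol for the methylthio member and of 8.1 kcal/mol for the 4-fluorophenyl member; the methylthio member's is the lower by 3.3 kcal/mol.

The barriers move by -0.1 kcal/mol for the methylthio member and by -0.1 kcal/mol for the 4-fluorophenyl member between M06-2X/def2-TZVP and ωB97M-V/def2-TZVP: taken as the 4-fluorophenyl member's barrier less the methylthio member's, the gap is +3.3 kcal/mol before the change and after, the same to the tenth.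

Among 327 counted pairs that 302 reactions of the class form, the sizes of the moves have these medians: 0.4 kcal/mol for a barrier, 0.2 kcal/mol for a gap; for eight of ten gaps the move is 0.3 kcal/mol or less; of the 203 pairs whose gap is called at M06-2X/def2-TZVP, the order at ωB97M-V/def2-TZVP is the same in 195, the reverse in none and too close to call in 8; the class's count takes in this pair too.

Where a further pair of the class comes in, the gap at ωB97M-V/def2-TZVP is usually found within 0.3 kcal/mol of the gap at M06-2X/def2-TZVP; against a gap's 0.2 kcal/mol, a barrier's own median move is 0.4 kcal/mol: twice as much or more; the 0.3 kcal/mol comes from the spread of the gaps' moves and says nothing of the error of either level.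

Here the gap moves by 0.0 kcal/mol, which is within the allowance of 0.3 kcal/mol; and the order stands: the lower barrier is the methylthio member's at M06-2X/def2-TZVP and at ωB97M-V/def2-TZVP.

How often such an estimate holds was counted on some computed cases of the class; for further cases it may hold less often.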